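The groups beside the moving part set the terms of this case, in which the molecule is `c1(n[cH:5][c:10]([c:6](n1)[O:4]C)-[c:1]1[c:9]2c(c(N)c(n[n:2]2)C(=O)NCCC)cc[cH:8]1)OC` and the bond in question is C1-C10, joining a fused ring system of the cinnoline type to a dimethoxypyrimidine. Around C1-C10, C8 bears a hydrogen, C9 belongs to a fused ring, C5 bears a hydrogen and C6 bears a methoxy group. The step is a biaryl-type turn through the plane. In the flat form C9 lines up with C5, and C8 with C6. A neural network potential named OrbMol v2 produced both geometries and energies. The propyl amide and the amino group sit on the ring of the fused system that holds N2, while C1 belongs to its carbocyclic ring. The second methoxy group sits on the pyrimidine carbon between the ring nitrogens.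

The forecaster read the drawing for what each edge of the turning pyrimidine had to pass. On the fused side it saw that N2, on C9, took a peri-like position, and it judged a bare ring nitrogen far kinder to pass than a peri hydrogen of the naphthalene kind. On the other ring it turned the methyl of the methoxy group on C6 away from the biaryl bond, towards the neighbouring ring nitrogen, which left only O4 as an obstacle. In the passage under study it pictured H5 pointing at the lone pair of N2, a short but mildly attractive contact, while H8 pressed against O4, a tight contact partly offset by a weak attraction between hydrogen and oxygen. It counted this as the better of the two flat arrangements, since the other would set the lone pairs of O4 and N2 against each other. Conjugation between the rings and some splaying of the angles were taken as small help for the flat form, and the amino, amide and propyl groups as spectators. It therefore settled on a substantial twist at the start, set by oxygen–hydrogen crowding and lone-pair repulsion, and a moderate barrier governed mainly by the contact between H8 and O4.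

The calculation then traced the turn about C1-C10 from the starting form to the final form. The potential stands in for ωB97M-V/def2-TZVPD. In the starting form the twist about C1-C10 is about 50°, at the top of the barrier 0°, in the final form about 50°. The torsion angle C9-C1-C10-C6 is 180° at the top of the barrier. For the twist at the start the guess, 50°, equals what was computed. Gas-phase electronic energy is meant, counted from the starting minimum. The path crosses a saddle point 7.4 kcal/mol above the start. The path started from one starting conformer. For the barrier the forecast was 4.2 kcal/mol, 3.2 kcal/mol too low. End minus start is 0.0 kcal/mol, too little to call one the lower.

The geometry of the passage supplies the remaining detail. On the edge where C9 faces C5, the closest contact at the top of the barrier is N2···H5 at 2.01 Å. Where C8 passes C6, the nearest approach is H8···O4 at 1.95 Å. C1-C10 passes from 1.48 Å through 1.50 Å at the top of the barrier to 1.48 Å. The angle C1-C10-C6 runs from 123° through 125° at the top of the barrier to 123°. The passage with C9 facing C6 was not computed.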